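Let us put the step on the board: `CC[S:3][O:4][CH2:8][C:6]#[C:1]C(OC)OC>>CC[S@@:3](=[O:4])[C:1](C(OC)OC)=[C:6]=[CH2:8]`. The forecaster pictured a single cyclic shift in which the lone pair on S3 would reach C1 as O4 let go of C8.

As drawn, from left to right, this step is a [2,3]-sigmatropic rearrangement of a propargylic sulfenate to an allenyl sulfoxide.

We trace the atoms as drawn. On the left, S3 carries the ethyl group and is joined to O4. O4 is joined to the methylene carbon C8, C8 is joined to C6, and C6 is triple-bonded to C1, which bears the dimethoxymethyl group. On the right, S3 holds O4 by a double bond and is joined to C1, and C1, C6 and C8 make up the allene. So C1-S3 forms and C8-O4 breaks. The ring that the reacting atoms S3, O4, C8, C6 and C1 form at the transition state has five atoms.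

The forecaster judged the driving force to be strong. It reasoned that a weak sulfur-oxygen single bond would be traded for the very strong sulfur-oxygen bond of the sulfoxide. It thought the alkyne would become the allene at little cost. The forecaster concluded that a strongly exothermic concerted step should have an early transition state resembling the reactant. It expected C8-O4 to be only modestly stretched at that point. It expected C1-S3 to be still long. The forecaster argued that the dimethoxymethyl group would make C1 a slightly better acceptor for the sulfur lone pair. It expected this group and a well synchronized bond exchange to keep the barrier down.

Now we turn to the calculation and begin with the geometry. The path opens with C8-O4 measuring 1.42 Å at the reactant end of the path, and the saddle point has C8-O4 measuring 1.74 Å at the transition state. The forecast of 1.95 Å for C8-O4 turned out 0.21 Å too long.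

On the sulfur side, the optimised structure shows C1-S3 measuring 2.03 Å. The forecast of 2.45 Å for C1-S3 turned out 0.42 Å too long. The path closes with C1-S3 measuring 1.86 Å at the product end of the path.

Lengths alone leave us asking how far each bond has come, so we need a measure for that. The bond orders are of Wiberg's kind, in the IAO basis and the charges are IAO charges, at B3LYP-D3(BJ)/def2-SVP. The saddle point carries a C1-S3 bond order of 0.61 at the transition state and a C8-O4 bond order of 0.58. C1-S3 has made 77% of its change in bond order, and C8-O4 has made 40% of its change in bond order. The bond exchange is thus less synchronized than the forecaster expected. On average the two forming and breaking bonds stand at 58% of their change in bond order. The blind forecast that the transition state would be early does not hold: the transition state is central. At the transition state, C8-O4 is less advanced than C1-S3. Along the path the bonds change in one stage, and along the path C1-S3 changes before C8-O4.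

What about the other bonds of the ring? At the saddle point we find a C6-C8 bond order of 1.35 at the transition state, an O4-S3 bond order of 1.05 and a C1-C6 bond order of 2.13.

We look next at the atoms of the old sulfur-oxygen link. Sulfur has a charge of 0.30 e on S3 at the reactant end of the path, and the saddle point brings a charge of 0.78 e on S3 at the transition state. Oxygen has a charge of -0.50 e on O4 at the reactant end of the path, and the saddle point brings a charge of -0.64 e on O4 at the transition state.

That leaves the energies, and we fix the convention on the board. Energies are given in electronic energy at B3LYP-D3(BJ)/def2-TZVP//B3LYP-D3(BJ)/def2-SVP in the gas phase and a barrier is counted from the reactant at its lowest located minimum, unless something else is named. For the step from end to end, the calculation has a reaction energy of -7.4 kcal/mol at B3LYP-D3(BJ)/def2-TZVP//B3LYP-D3(BJ)/def2-SVP in the gas phase, in electronic energy, between the reactant and the product, each at its lowest located minimum. The climb comes out as a barrier of 14.8 kcal/mol at B3LYP-D3(BJ)/def2-TZVP//B3LYP-D3(BJ)/def2-SVP in the gas phase, in electronic energy, above the reactant at its lowest located minimum. The blind forecast of 16.0 kcal/mol for the barrier in electronic energy above the reactant at its lowest located minimum at B3LYP-D3(BJ)/def2-TZVP//B3LYP-D3(BJ)/def2-SVP in the gas phase turned out 1.2 kcal/mol too high, which counts as a hit.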